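Which number is "the barrier" of this step, when one saddle point can be quoted in several ways?

Begin with the bonds that have to be made and broken in `C[N+:4]([BH3-:5])=[C:2](C1CC1)C1CC1>>C[N:4]([BH2:5])[CH:2](C1CC1)C1CC1`: H5-C2 forms and B5-H5 breaks. Now read the two ends as drawn. In the reactant, B5 carries three hydrogens and a formal negative charge, and it is bonded to N4, which carries a methyl group and a formal positive charge. C2 bears two cyclopropyl rings and is joined to N4 by a double bond. In the product, C2 holds the former H5, C2-N4 drops to a single bond, and neither N4 nor B5 bears a formal charge.

The step drawn here, read from left to right, is a hydride shift from boron to carbon in the Lewis adduct of a borane and an imine.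

The step starts from the Lewis adduct of the borane and the imine, and the B-N bond stays; the saddle point and the path are computed here for that adduct alone, in the gas phase.

Two questions stand open. How high does the saddle point lie between these two ends? And how does that height read as we go from one kind of energy to the next?

We need one convention for the whole answer. Unless the sentence names something else, read every energy as electronic energy at ωB97M-V/def2-TZVP on geometries from B3LYP-D3(BJ)/def2-SVP in the gas phase and every barrier as measured from the reactant at its lowest located minimum. For this saddle point the calculation arrives at a barrier of 22.3 kcal/mol at ωB97M-V/def2-TZVP//B3LYP-D3(BJ)/def2-SVP in the gas phase, in electronic energy, above the reactant at its lowest located minimum.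

Each figure from here on is a correct answer to your question, once its kind of energy is named alongside it. We keep the saddle point and the reactant and walk through the kinds one at a time. The vibrational zero point is the first stop. Next comes a barrier of 21.1 kcal/mol at ωB97M-V/def2-TZVP//B3LYP-D3(BJ)/def2-SVP in the gas phase, in electronic energy with zero-point energy, above the reactant at its lowest located minimum.

Thermal terms take us on to the enthalpy. The enthalpy of activation is the enthalpy difference between the saddle point and the reactant, which is the electronic energy difference with the zero-point and thermal contributions included. For this step the calculation reaches a barrier of 20.7 kcal/mol at ωB97M-V/def2-TZVP//B3LYP-D3(BJ)/def2-SVP in the gas phase, in enthalpy, above the reactant at its lowest located minimum.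

Free energy can be stated in four ways here: two treatments of the low modes, each with two standard states. How does each one place the saddle point? The plain harmonic form gives a barrier of 21.8 kcal/mol at ωB97M-V/def2-TZVP//B3LYP-D3(BJ)/def2-SVP in the gas phase, in free energy (harmonic, 1 atm), above the reactant at its lowest located minimum. Its partner at the other standard state gives a barrier of 21.8 kcal/mol at ωB97M-V/def2-TZVP//B3LYP-D3(BJ)/def2-SVP in the gas phase, in free energy (harmonic, 1 M), above the reactant at its lowest located minimum. Turning to the low modes, we reach a barrier of 21.6 kcal/mol at ωB97M-V/def2-TZVP//B3LYP-D3(BJ)/def2-SVP in the gas phase, in free energy (low modes after Grimme, 1 atm), above the reactant at its lowest located minimum. The last of the four is a barrier of 21.6 kcal/mol at ωB97M-V/def2-TZVP//B3LYP-D3(BJ)/def2-SVP in the gas phase, in free energy (low modes after Grimme, 1 M), above the reactant at its lowest located minimum.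

And where does the step lead? The step has a reaction energy of -24.2 kcal/mol at ωB97M-V/def2-TZVP//B3LYP-D3(BJ)/def2-SVP in the gas phase, in electronic energy, between the minima at the two ends of the path. The step shows a reaction energy of -23.4 kcal/mol at B3LYP-D3(BJ)/def2-SVP in the gas phase, in electronic energy, between the minima at the two ends of the path.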